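`CO[C:6]1=[CH:10][CH:7]=[CH:9][CH2:5][S:2](=O)(=O)[CH2:4]1>>CO[C:6](/[CH:10]=[CH:7]\[CH:9]=[CH2:5])=[CH2:4].O=[S:2]=O`

`O=[S:2]1(=O)[CH2:5][CH:9]=[CH:7][CH:10]=[C:6](C(F)(F)F)[CH2:4]1>>O=[S:2]=O.FC(F)(F)[C:6](/[CH:10]=[CH:7]\[CH:9]=[CH2:5])=[CH2:4]`

The two reactions shown share their class: either one, taken from left to right as drawn, is a cheletropic loss of sulfur dioxide from a 2,7-dihydrothiepine 1,1-dioxide to a hexa-1,3,5-triene whose middle double bond is cis along the chain.

The two structures differ in one group on C6: a methoxy group in the methoxy member, a trifluoromethyl group in the trifluoromethyl member. On the left-hand side of each reaction stands one molecule, a seven-membered ring of six carbons and one sulfur, and the sulfur carries two oxygens. S2 is bonded to the two methylene carbons C4 and C5; between C5 and C6 lie C9, C7 and C10, with double bonds at C9-C7 and C10-C6. On the right-hand side stand two molecules: sulfur dioxide, built on S2, and an open chain of six carbons running C4, C6, C10, C7, C9, C5. In both members C5-S2 and C4-S2 break, so the ring is open. C5-C9, C7-C10 and C6-C4 each rises to a double bond, and C9-C7 and C10-C6 each drops to a single bond. The changed group sits on C6 on both sides. C6 is itself an atom whose bonds change, and it stands next to C4, whose bond to S2 breaks. Three carbons, C10, C7 and C9, lie between C6 and C5. On the right-hand side C6 is an inner carbon of the chain, with C4 as the methylene end attached to it.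

At neither level is a structure relaxed again: reactants and products stand as optimised at B3LYP-D3(BJ)/def2-SVP; which member has the lower, that is the more negative, reaction energy is said only for differences above 1.0 kcal/mol; for both members the reaction energy is taken between the separate, relaxed molecules of the two sides, right-hand side less left-hand side; the four reaction energies are electronic energies, computed for the gas phase.

The methoxy member's reaction energy at M06-2X/def2-TZVP amounts to 21.4 kcal/mol, the trifluoromethyl member's to 22.4 kcal/mol: too close to call, the difference being 1.0 kcal/mol.

The reaction energies at ωB97M-V/def2-TZVP are 21.4 kcal/mol (the methoxy member) and 22.8 kcal/mol (the trifluoromethyl member), so that the methoxy member lies 1.4 kcal/mol lower.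

On paper, the trifluoromethyl member's reaction forwards and the methoxy member's backwards add up to an exchange, whose energy is the trifluoromethyl member's reaction energy less the methoxy member's.

Between M06-2X/def2-TZVP and ωB97M-V/def2-TZVP the shifts in reaction energy are 0.0 kcal/mol for the methoxy member, +0.4 kcal/mol for the trifluoromethyl member: the difference goes from +1.0 kcal/mol to +1.4 kcal/mol, a change of 0.4 kcal/mol.

In this class, where 128 pairs of 92 reactions are counted, a reaction energy shifts by 0.1 kcal/mol in the median, a difference by 0.2 kcal/mol (sizes only); eight in ten differences change by 0.4 kcal/mol at most; for the 71 pairs that can be ranked at M06-2X/def2-TZVP, the ranking at ωB97M-V/def2-TZVP is the same in 67, reversed in none and too close to call in 4; this pair is one of the pairs counted for the class.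

If a further pair from the class is to be judged, take the difference as it stands at M06-2X/def2-TZVP and use that value at ωB97M-V/def2-TZVP: eight pairs out of ten stay within 0.4 kcal/mol; in 67 of the 71 ranked pairs the lower member stays the same; for a single reaction energy the median shift, 0.1 kcal/mol, is not above the 0.2 kcal/mol by which a difference changes; the counts compare one setting with the other and give no verdict on either level.

In this pair the difference changes by 0.4 kcal/mol, within the rule's 0.4 kcal/mol; the call is too close at M06-2X/def2-TZVP; at ωB97M-V/def2-TZVP the lower reaction energy belongs to the methoxy member.

How often such an estimate holds was counted on some computed cases of the class; for further cases it may hold less often.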